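Which bonds have to be made and broken in `C[C:8](F)=[C:7]=O.C[C:9](F)=[C:2]=O>>C[C@:8]1(F)[C:7](=O)[C@@:9](C)(F)[C:2]1=O`? Two bonds form, C8-C2 and C7-C9. Nothing comes apart: C8-C7 drops to a single bond, and C9-C2 drops to a single bond.

What are the two molecules that carry these bonds? They are one and the same compound, `CC(F)=C=O`, drawn twice. Its backbone is a carbon, a second carbon and an oxygen in a row, joined by two double bonds. The end carbon bears a methyl group and a fluorine. In `C[C:8](F)=[C:7]=O` the end carbon is C8 and the middle carbon is C7. In `C[C:9](F)=[C:2]=O` the end carbon is C9 and the middle carbon is C2.

Which atom meets which? Each new bond joins the end carbon of one molecule to the middle carbon of the other: C8 bonds to C2, and C9 bonds to C7. The two end carbons stay unbonded to each other, and so do the two middle carbons.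

What does the product look like? The structure `C[C@:8]1(F)[C:7](=O)[C@@:9](C)(F)[C:2]1=O` has a four-membered ring made of carbon atoms alone. Going round it, the atoms run C8, C7, C9, C2 and back to C8. The carbons with oxygen alternate with the carbons with methyl and fluorine, so the two carbonyl groups stand opposite each other, on C7 and C2. C8 and C9 are stereocentres as drawn.

How does the bonding change at each atom? C7 and C2 each start with two neighbours and end with three, and each keeps its double bond to oxygen. C8 and C9 each start with three neighbours and end with four.

How high is the saddle point between the complex of the two molecules and this ring?

Each number in a solvent rests on single points at the gas-phase geometries, in electronic energy at B3LYP-D3(BJ)/def2-SVP, and is set against the gas phase; the barrier is counted from the complex of the two partners; up to 0.5 kcal/mol counts as about the same. In the calculation, the step has a barrier of 5.0 kcal/mol in the gas phase.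

The conductor-like model lowers the barrier by 2.4 kcal/mol in acetonitrile and lowers it by 1.3 kcal/mol in toluene. SMD lowers the barrier by 2.4 kcal/mol in acetonitrile and lowers it by 1.1 kcal/mol in toluene. For each solvent the two continuum models, the conductor-like one and SMD, give barriers within 0.5 kcal/mol of each other.

Charges are IAO charges. The labelled atoms are the carbons C8, C7, C9 and C2 as drawn, with methyl and fluorine on C8 and C9 and oxygen on C7 and C2; at them C8-C2 and C7-C9 form, and C8-C7 and C9-C2 each drop to a single bond. Signs aside, the labelled atoms bear about as much charge at the transition state as at the reactant end of the path. Take 100 steps computed alike whose labelled atoms bear about as much charge, signs aside, at the transition state: acetonitrile in the conductor-like model lowers the barrier in 54 of them, leaves it about the same in 33 and raises it in 13; this step is among the 54 with the lower barrier; in SMD acetonitrile lowers this step's barrier.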